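`CCOC(=O)C(C)(C)[CH:1]=[O+:5][BH3-:3]`

Next to C1, the carbonyl carbon, stands a carbon that bears two methyl groups and an ethyl ester group and no hydrogen. C1 itself carries one hydrogen. B3 carries three hydrogens, H3 among them. The step is drawn as `CCOC(=O)C(C)(C)[CH:1]=[O+:5][BH3-:3]>>CCOC(=O)C(C)(C)[CH2:1][O:5][BH2:3]`.

The step drawn here, read from left to right, is a hydride shift from boron to carbon in the Lewis adduct of a borane and a carbonyl compound.

What stands on the left? A single molecule, `[BH3-:3][O+:5]=[CH:1]C(C)(C)C(=O)OCC`: the aldehyde oxygen O5 is tied to boron, and C1-O5 is drawn as a double bond. O5 has a formal positive charge and B3 a formal negative charge, with four bonds at B3.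

What stands on the right? Again a single molecule, `[BH2:3][O:5][CH2:1]C(C)(C)C(=O)OCC`, with no formal charge on any atom. C1 is a methylene carbon here, with two hydrogens: the former H3 and the one drawn on it on the left. B3 has three bonds, two of them to hydrogen.

Which bonds are new and which are gone? H3-C1 forms, the one new bond on the product side. B3-H3 breaks, the one bond lost. C1-O5 drops to a single bond, which leaves O5 with two single bonds and no formal charge.

Everything here is at B3LYP-D3(BJ)/def2-SVP in the gas phase, the geometries and harmonic frequencies too; in this class one molecule becomes another; both reaction energies are differences between the reactant and the product, each at its lowest located minimum, product side less reactant side; 298.15 K, every species an ideal gas at 1 atm.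

This step's reaction energy: -38.5 kcal/mol in electronic energy, -35.7 kcal/mol in free energy; the correction is +2.8 kcal/mol.

The entropy term alone comes to +0.6 kcal/mol: as many molecules leave as entered, and what changes is mostly vibration; the remaining +2.2 kcal/mol of the correction comes from zero-point energy and thermal enthalpy.

Over 14,077 computed steps of every class in which one molecule becomes another (up to 26 non-hydrogen atoms), the middle one of the corrections is 0.0 kcal/mol; four in five stay between -1.7 kcal/mol and +2.8 kcal/mol; a step of an unknown class can go by its electronic reaction energy alone, give or take 2.8 kcal/mol.

Set apart as this class, 253 counted steps show a median correction of +2.8 kcal/mol, with +1.7 kcal/mol to +3.7 kcal/mol for four in five; this step lies inside that range.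

The reaction energy in free energy of a further step of this class is estimated by its electronic reaction energy plus 2.8 kcal/mol, the margin being 1.1 kcal/mol, as far as that range reaches from the median; what the margin covers is the correction's spread, not the error of a reaction energy.

This step by the coarser rule: -38.5 kcal/mol unchanged, against -35.7 kcal/mol from the calculation, a gap of 2.8 kcal/mol, inside that rule's margin of 2.8 kcal/mol.

The class's rule on this step: -38.5 kcal/mol plus 2.8 kcal/mol gives -35.7 kcal/mol, which is the computed value to the tenth; of the two the class's rule lands nearer.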